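Start with the groups, straight off the drawing: `C[B:1](C)[CH2:8]/[CH:2]=[CH:3]/c1cccnc1>>C[B:1](C)[C@H:3](c1cccnc1)[CH:2]=[CH2:8]`. On the left, B1 carries two methyl groups and the methylene carbon C8. C8 has two hydrogens and is joined to C2, which has one hydrogen. C2 is double-bonded to C3, and that double bond is drawn trans, with C8 at one end and a pyridine ring at the other. C3 carries one hydrogen and that ring. The pyridine is a six-membered ring with one nitrogen. It is attached through the carbon meta to that nitrogen, with one ring carbon between the point of attachment and the nitrogen. Note for later: the nitrogen has no bond to boron on either side of the arrow.

The step drawn here, read from left to right, is a 1,3-borotropic shift of an allylboron compound.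

Now the account, label by label. The reacting atoms are B1, C8, C2 and C3, and C8, C2 and C3 form a three-carbon chain. B1 keeps both methyl groups and swaps one carbon partner for another. B1-C3 forms and B1-C8 breaks. C8-C2 rises to a double bond, and C2-C3 drops to a single bond. So one bond forms, one breaks and two change order, all in the same step.

The right side is `[CH2:8]=[CH:2][C@H:3]([B:1](C)C)c1cccnc1`. There, C3 bears B1, its hydrogen, the pyridine ring and C2, and it is drawn with a defined configuration. C2 still has its one hydrogen. C8 is now a terminal methylene with its two hydrogens, bonded to C2 alone. Boron has therefore gone from the bare methylene end of the chain to the end that carries the ring. On both sides B1 has three carbon neighbours, and the ring stays on C3 throughout.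

Question for these notes: where on the path does the saddle point lie for B1-C3 and B1-C8, and where does that place this step among its class?

Counted from the minimum at the reactant end of the path, the energies are electronic, at B3LYP-D3(BJ)/def2-SVP in the gas phase; how far a bond has come is measured by the share made of its change in Wiberg bond order from end to end of the path. The step has a barrier of 16.1 kcal/mol and a reaction energy of +5.7 kcal/mol. The saddle point has B1-C3 at 1.77 Å (bond order 0.62) and B1-C8 at 1.96 Å (bond order 0.47). The 135 steps of its class, computed alike, have a median of 54% for how far the two forming and breaking bonds have come at the saddle point, and eight of ten lie between 49% and 59%; here it is 60% on the mean: this step lies at the upper edge of that span, within a point of its end. Of these steps the half with a reaction energy of +4.5 kcal/mol or under has its saddle points at a median of 52%, the other half at 54%: 2 points apart, the less uphill half the less far along, but step by step the tie is weak (a correlation of +0.49 between reaction energy and progress; under +0.50): in this class the two halves do not part clearly; this step is of the more uphill half. Beside two other classes computed alike, from the most downhill on, each with its median reaction energy and the median of how far the bonds have come at its saddle points: 222 steps of the kind a Curtius rearrangement: -47.6 kcal/mol, 34%; 151 steps of the kind a transfer of two hydrogens from an amine borane to a carbonyl group: -16.4 kcal/mol, 38%; this step's own class, 135 steps: +4.5 kcal/mol, 54%. On a next step of this step's class allow for 5 points to either side of the class's median: eight of ten or more of its steps lie within that. At the more reliable ωB97M-V/def2-TZVP the median reaction energy for the Curtius rearrangement would be about -56 kcal/mol in place of -47.6 kcal/mol.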